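Look at what is drawn before you think about any energy. You have `[CH2:1]=[CH:4][CH2:3][O:9][C:2](=[CH2:5])c1ncco1`. An oxazole ring is attached, through the ring carbon between its oxygen and its nitrogen, to C2. That same C2 carries a terminal methylene, C5, by a double bond, and it is also joined to O9. O9 is bonded to the methylene C3, C3 is bonded to C4, and C4 is joined to the terminal alkene carbon C1 by a double bond. Which of the six atoms C1, C4, C3, O9, C2 and C5 carry a group of any size? Just C2, with its oxazole. The carbons C1, C3, C4 and C5 bear hydrogens alone.

What has to happen? Here is the whole change: `c1coc([C:2]([O:9][CH2:3][CH:4]=[CH2:1])=[CH2:5])n1>>c1coc([C:2](=[O:9])[CH2:5][CH2:1][CH:4]=[CH2:3])n1`. C5-C1 forms and O9-C3 breaks. C2-O9 rises to a double bond and C3-C4 rises to a double bond. C5-C2 drops to a single bond, and C4-C1 drops to a single bond. You end at `C=CCCC(=O)c1ncco1`, a ketone with the oxazole on its carbonyl carbon and a chain that ends in an alkene.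

Where, then, is the fork? Both paths make and break the same bonds, and on both the reacting atoms form a ring of six atoms. They differ by name and shape: one is the chair, the other the boat.

What would you expect from the structures alone? The forecaster reasoned that the boat would bring the methylene ends at C1 and C5 into an eclipsed alignment, and, mistakenly, that the hydrogens on C3 and C5 would be pushed toward each other (C3 and C5 lie diagonally across the boat, whose flagpole positions are on C2 and C4). It expected that this would cost energy with no orbital benefit in return. The forecaster argued that the oxazole on the central carbon C2 would not discriminate much between the two shapes. The forecaster judged that carbon at C1 and C5 would bring no lone-pair repulsion to invert the preference. The forecaster expected that the chair would have the lower barrier, and that the gap would be close to the one it assumed for parent systems.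

Unless something else is named, an energy here is an electronic energy at ωB97M-V/def2-TZVP on geometries from B3LYP-D3(BJ)/def2-SVP in the gas phase, and a barrier is counted from the reactant at its lowest located minimum. On the two barriers: the blind forecast that the chair path would have the lower barrier holds: the barrier in electronic energy above the reactant at its lowest located minimum at ωB97M-V/def2-TZVP//B3LYP-D3(BJ)/def2-SVP in the gas phase on the chair path, 28.6 kcal/mol, is lower than that on the boat path, 33.9 kcal/mol. The blind forecast of 5.5 kcal/mol for the gap by which the chair path would lie below the other, both barriers taken in electronic energy above the reactant at its lowest located minimum at ωB97M-V/def2-TZVP//B3LYP-D3(BJ)/def2-SVP in the gas phase, came out 0.2 kcal/mol too large, which counts as a hit.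

What does that leave between the paths? The barrier in electronic energy above the reactant at its lowest located minimum at ωB97M-V/def2-TZVP//B3LYP-D3(BJ)/def2-SVP in the gas phase of the boat path lies 5.3 kcal/mol above that of the chair path, and the chair path is favoured over the boat path, of the paths computed. There is a second pair of barriers to set beside these: the barrier in electronic energy above the reactant at its lowest located minimum at B3LYP-D3(BJ)/def2-SVP in the gas phase on the boat path, 28.7 kcal/mol, is higher than that on the chair path, 24.4 kcal/mol. What of the two sides of the reaction? Both paths run between the same two structures, and the reaction energy in electronic energy between the separate, relaxed molecules of the two sides at ωB97M-V/def2-TZVP//B3LYP-D3(BJ)/def2-SVP in the gas phase on the chair path, -19.4 kcal/mol, and that on the boat path, -19.4 kcal/mol, are about the same.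

Now walk to each saddle point. The bond orders are of Wiberg's kind, in the IAO basis, at B3LYP-D3(BJ)/def2-SVP. Take the chair. The optimised structure has 2.30 Å for C5-C1 and 1.87 Å for O9-C3 at the chair transition state, with a synchronicity of 0.82 at the chair transition state. How far have the two bonds come? On average the two forming and breaking bonds stand at 41% of their change in bond order at the chair transition state.

The boat comes next, with 2.40 Å for C5-C1 and 1.95 Å for O9-C3 at the boat transition state and a synchronicity of 0.69 at the boat transition state. On average the two forming and breaking bonds stand at 43% of their change in bond order at the boat transition state, and O9-C3 is further along than C5-C1 at the boat transition state. Where on the path do the two saddle points stand? The transition state is central in both paths.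

Now you can set the two shapes side by side, one question at a time. What about the share of the bond change? The mean share of their change in bond order that the two forming and breaking bonds have made at the chair transition state, 41%, and that at the boat transition state, 43%, are about the same. And the balance between the two bonds? The synchronicity at the boat transition state, 0.69, is smaller than that at the chair transition state, 0.82. How do the two O9-C3 distances compare? O9-C3 at the chair transition state, 1.87 Å, is shorter than that bond at the boat transition state, 1.95 Å.

Does the C5-C1 distance at the transition state go along with the barrier here?

In this pair the lower barrier in electronic energy above the reactant at its lowest located minimum at ωB97M-V/def2-TZVP//B3LYP-D3(BJ)/def2-SVP in the gas phase goes with the shorter C5-C1 distance at the transition state.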